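In `COC(=O)O[C:5]1=[C:4](C(F)(F)F)[CH2:8][O:7][C:3](=O)[CH2:2]1>>COC(=O)O[C:5]([C:4](C(F)(F)F)=[CH2:8])=[CH2:2].O=[C:3]=[O:7]` the bonds that have to be broken are C2-C3 and C8-O7. The bonds to be made are all second bonds between atoms that are already joined: C2-C5 rises to a double bond, C4-C8 rises to a double bond, and O7-C3 rises to a double bond. C5-C4 drops to a single bond.

Take the reactant as any synthetic chemist draws it. It is a six-membered ring ester. C3 is the carbonyl carbon, O7 is the ring oxygen of the ester, C2 is a methylene between C3 and C5, and C8 is a methylene between O7 and C4. The ring double bond is C5-C4. C4 carries the trifluoromethyl group, and C5 carries a methyl carbonate group through its oxygen.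

The two bonds that break sit on neighbouring ring atoms, C3 and O7, so the fragment that leaves is those two atoms with the carbonyl oxygen on C3. That fragment is carbon dioxide, `O=[C:3]=[O:7]`. The other four ring atoms, C2, C5, C4 and C8, stay joined in that sequence as a chain of four carbons, and this chain is the backbone of the diene `[CH2:2]=[C:5](OC(=O)OC)[C:4](=[CH2:8])C(F)(F)F`. C2 and C8 become its methylene ends, and each keeps its two hydrogens. C5 and C4 are its inner carbons, and each keeps its group. On the drawing, three curved arrows round the ring cover every change: one from C2-C3 to C2-C5, one from C5-C4 to C4-C8, and one from C8-O7 to O7-C3. Neither product has a ring.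

How high is the barrier to this break-up of the ring?

Each number in a solvent rests on single points at the gas-phase geometries, in electronic energy at B3LYP-D3(BJ)/def2-SVP, and is set against the gas phase; the barrier is counted from the minimum at the reactant end of the path; up to 0.5 kcal/mol counts as about the same. The calculation finds a barrier of 39.2 kcal/mol in the gas phase for this loss of carbon dioxide. Acetonitrile lowers the barrier by 2.3 kcal/mol in the conductor-like model and lowers it by 1.3 kcal/mol in SMD. O7 starts as the ring oxygen and ends as an oxygen of carbon dioxide. Toluene lowers the barrier by 1.2 kcal/mol in the conductor-like model and lowers it by 0.1 kcal/mol in SMD: the second counts as about the same as in the gas phase. Of the two solvents in the conductor-like model, acetonitrile gives the lower barrier, by 1.1 kcal/mol. By charge is meant the IAO charge. The labelled atoms are the ring atoms as drawn, C2, C3, C4, C5, O7 and C8, and at them C2-C3 and C8-O7 break, C2-C5, C4-C8 and O7-C3 each rise to a double bond, and C5-C4 drops to a single bond. The labelled atoms bear 0.26 e more charge, whatever its sign, at the transition state than at the reactant end of the path. Take 100 steps computed alike whose labelled atoms bear over 0.10 e more charge, signs aside, at the transition state: acetonitrile in the conductor-like model lowers the barrier in 64 of them, leaves it about the same in 20 and raises it in 16; this step is among the 64 with the lower barrier; in SMD acetonitrile lowers this step's barrier.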